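Which groups sit at the reacting atoms of `C[C:7](C(=[OH+])[C:3](Cl)=[CH2:5])=[CH2:1]>>C[C+:7]1C(O)=[C:3](Cl)[CH2:5][CH2:1]1`? C7 carries a methyl group and C3 carries a chlorine atom. C1 and C5 are plain methylene ends with two hydrogens each. Between C7 and C3 stands one unlabelled central carbon, double-bonded to an oxygen that holds one hydrogen, and the positive charge of the reactant `C=C(C)C(=[OH+])C(=C)Cl` is written on that oxygen.

As drawn, from left to right, this step is a Nazarov cyclisation.

What kind of molecule is the reactant? It is an open chain with no ring, a protonated ketone with an alkene arm on each side of the central carbon. One arm is the double bond C1-C7, joined to the central carbon through C7. The other arm is the double bond C3-C5, joined to the central carbon through C3. Neither C7 nor C3 bears a hydrogen, and the two methylene ends stand at the two ends of the five-carbon chain.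

Which bonds change? The two methylene ends join: C1-C5 forms. C1-C7 drops to a single bond, and C3-C5 drops to a single bond, both in the same step. No bond breaks, and the chlorine and the methyl group stay where they are.

What is new in the product? The product `C[C+:7]1[CH2:1][CH2:5][C:3](Cl)=C1O` is a ring of five carbons. Its positive charge is written on C7, beside the methyl group. The central carbon now bears a hydroxyl group and a double bond to C3, and C1 and C5 are ring methylene groups.

On geometries from B3LYP-D3(BJ)/def2-SVP throughout: electronic energies in the gas phase, with barriers from the reactant at its lowest located minimum. The barrier of this step: 12.7 kcal/mol at B3LYP-D3(BJ)/def2-SVP; 12.4 kcal/mol at B3LYP-D3(BJ)/def2-TZVP; the move, -0.3 kcal/mol. Its class, 133 steps computed alike, has a median of -0.4 kcal/mol for that change, with eight of ten from -1.4 kcal/mol to +0.2 kcal/mol: this step lies inside that span. Between B3LYP-D3(BJ)/def2-SVP and B3LYP-D3(BJ)/def2-TZVP the class's median move is small, -0.4 kcal/mol: on a next step of this class computed alike it is the allowance that counts: 1.0 kcal/mol around the barrier at B3LYP-D3(BJ)/def2-SVP with the median added, as in eight of ten or more of these steps. For this step too the sum came within the allowance: 12.3 kcal/mol, 0.1 kcal/mol from its barrier at B3LYP-D3(BJ)/def2-TZVP; taken as it is, the barrier at B3LYP-D3(BJ)/def2-SVP misses that at B3LYP-D3(BJ)/def2-TZVP by 0.3 kcal/mol; this step is itself among the 133 steps counted.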